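`CC(C)(C)[S@:4](=O)[O:1][CH2:7][CH:8]=[CH2:3]`

The ring in which the bonds change has five atoms at the transition state: S4, O1, C7, C8 and C3, in the reaction `CC(C)(C)[S@:4](=O)[O:1][CH2:7][CH:8]=[CH2:3]>>CC(C)(C)[S@@:4](=O)([CH2:3][CH:8]=[CH2:7])=[O:1]`. As drawn, from left to right, this step is a [2,3] rearrangement of an allyl sulfinate to an allyl sulfone. On the left, the allyl chain is attached to sulfur through O1, with C7 bound to that oxygen and the double bond between C8 and C3 at the free end. On the right, the same chain is attached to S4 by its other end, C3. The C3-S4 bond forms and the C7-O1 bond breaks. In the drawing, C8-C7 rises to a double bond, C3-C8 drops to a single bond, and O1-S4 rises to a double bond. The tert-butyl group stays on sulfur throughout.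

When someone hands me "the barrier" for a step like this, I ask a few things. How high is the climb in plain electronic energy? How far does the number move as other kinds of energy come in? From which point is it counted? And where does the step end?

To fix the terms, unless something else is named, an energy here is an electronic energy at ωB97M-V/def2-TZVP on geometries from B3LYP-D3(BJ)/def2-SVP in the gas phase, and a barrier is counted from the reactant at its lowest located minimum. The climb to the saddle point comes out as a barrier of 35.7 kcal/mol in electronic energy above the reactant at its lowest located minimum at ωB97M-V/def2-TZVP//B3LYP-D3(BJ)/def2-SVP in the gas phase.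

Zero-point energy is the vibrational energy that a molecule keeps even at absolute zero. With that term included, the saddle point sits at a barrier of 34.6 kcal/mol in electronic energy with zero-point energy above the reactant at its lowest located minimum at ωB97M-V/def2-TZVP//B3LYP-D3(BJ)/def2-SVP in the gas phase. Enthalpy is the next kind, and the step shows a barrier of 34.2 kcal/mol in enthalpy above the reactant at its lowest located minimum at ωB97M-V/def2-TZVP//B3LYP-D3(BJ)/def2-SVP in the gas phase. Going from electronic energy to enthalpy at B3LYP-D3(BJ)/def2-SVP in the gas phase lowers the barrier, counted from the reactant at its lowest located minimum, by 1.5 kcal/mol.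

Free energy comes after that, and the harmonic route gives a barrier of 36.1 kcal/mol in free energy (harmonic, 1 atm) above the reactant at its lowest located minimum at ωB97M-V/def2-TZVP//B3LYP-D3(BJ)/def2-SVP in the gas phase. Going from electronic energy to free energy (harmonic, 1 atm) at B3LYP-D3(BJ)/def2-SVP in the gas phase moves the barrier, counted from the reactant at its lowest located minimum, by 0.4 kcal/mol, which counts as about the same. The low modes are the next thing to change, and the route after Grimme gives a barrier of 35.5 kcal/mol in free energy (low modes after Grimme, 1 atm) above the reactant at its lowest located minimum at ωB97M-V/def2-TZVP//B3LYP-D3(BJ)/def2-SVP in the gas phase. Going from electronic energy to free energy (low modes after Grimme, 1 atm) at B3LYP-D3(BJ)/def2-SVP in the gas phase moves the barrier, counted from the reactant at its lowest located minimum, by 0.2 kcal/mol, which counts as about the same. The standard state is the last setting to change. The harmonic route then has a barrier of 36.1 kcal/mol in free energy (harmonic, 1 M) above the reactant at its lowest located minimum at ωB97M-V/def2-TZVP//B3LYP-D3(BJ)/def2-SVP in the gas phase. The route after Grimme has a barrier of 35.5 kcal/mol in free energy (low modes after Grimme, 1 M) above the reactant at its lowest located minimum at ωB97M-V/def2-TZVP//B3LYP-D3(BJ)/def2-SVP in the gas phase.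

Now the starting point of the count. The minimum at the reactant end of the path is a starting point of its own, and from it the climb is a barrier of 35.1 kcal/mol in electronic energy above the minimum at the reactant end of the path at ωB97M-V/def2-TZVP//B3LYP-D3(BJ)/def2-SVP in the gas phase.

Where does the step lead? The step shows a reaction energy of -11.1 kcal/mol in electronic energy between the minima at the two ends of the path at ωB97M-V/def2-TZVP//B3LYP-D3(BJ)/def2-SVP in the gas phase. The path ends with a reaction energy of 3.2 kcal/mol in electronic energy between the minima at the two ends of the path at B3LYP-D3(BJ)/def2-SVP in the gas phase.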